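In `FC(F)(F)c1cccc([C:1]2=[CH:2][C@H:5]([SiH3:3])[CH:7]=[CH:9]2)c1>>FC(F)(F)c1cccc([C:1]2=[CH:9][C@@H:7]([SiH3:3])[CH:5]=[CH:2]2)c1`, Si3-C7 has to form and Si3-C5 has to break. The step drawn here, read from left to right, is a [1,5]-sigmatropic shift of a silyl group around a cyclopentadiene ring.

The reactant is built on a five-membered carbon ring made up of C1, C2, C5, C7 and C9. The ring holds two double bonds, C1-C2 and C7-C9, and the single bond C9-C1 links them. C5 is the one ring carbon with four single bonds: to C2, to C7, to Si3 and to a hydrogen. The group on Si3 is the plain silyl group, a silicon atom with three hydrogens on it. C2, C7 and C9 carry one hydrogen each. C1 carries no hydrogen. Its substituent is a benzene ring, which has a trifluoromethyl group meta to the bond to C1.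

C7 is a direct ring neighbour of C5, joined to it by a single bond in both structures, so the silyl group ends up on the adjacent ring carbon. C1 is bonded to neither of these two carbons: C2 stands between C1 and C5, and C9 stands between C1 and C7. The substituent on C1 stays where it is, and the ring keeps its five carbons.

Around the ring, C5-C2 rises to a double bond and C9-C1 rises to a double bond, while C7-C9 drops to a single bond and C1-C2 drops to a single bond. In the product, C7 is the ring carbon with four single bonds, bearing Si3 and a hydrogen, and C5 bears one hydrogen and a double bond to C2.

Geometries from B3LYP-D3(BJ)/def2-SVP; on them electronic energies in the gas phase, barriers from the reactant at its lowest located minimum. Between B3LYP-D3(BJ)/def2-SVP and ωB97M-V/def2-TZVP this step's barrier moves by -1.5 kcal/mol: from 14.2 kcal/mol to 12.7 kcal/mol. That move has a median of -1.7 kcal/mol in its class (212 steps computed alike) and runs from -2.6 kcal/mol to -1.3 kcal/mol in eight of ten: this step lies inside that span. In eight of ten or more of these steps the class's median, added to the barrier at B3LYP-D3(BJ)/def2-SVP, gave the barrier at ωB97M-V/def2-TZVP to within 0.9 kcal/mol: on a next step of the class computed alike allow for that much. Held against this step: the sum, 12.5 kcal/mol, lies 0.2 kcal/mol from the barrier at ωB97M-V/def2-TZVP, 12.7 kcal/mol: inside the allowance.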